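The reaction as drawn is `Cl[C:8]([CH:5]=[CH2:3])=[CH2:1].O=C1C[C:2](=[CH2:6])C(=O)O1>>O=C1C[C@:2]2(C(=O)O1)[CH2:1][C:8](Cl)=[CH:5][CH2:3][CH2:6]2`. In the diene, chlorine sits on C8, an inner carbon, which is double-bonded to the methylene end C1 and single-bonded to C5. C5 bears one hydrogen and is double-bonded to the methylene end C3, so neither C3 nor C5 carries a substituent. The dienophile is itaconic anhydride, a five-membered ring of one oxygen, two carbonyl carbons, a ring methylene and C2. Its reacting double bond lies outside that ring and runs from C2 to the methylene carbon C6. C2 is joined directly to one carbonyl carbon and to the ring methylene, which leads on to the other carbonyl carbon, while C6 bears two hydrogens. In the reaction C3-C6 forms and C1-C2 forms, C3-C5, C8-C1 and C6-C2 each drop to a single bond, and C5-C8 rises to a double bond. The product has a new six-membered carbon ring, in which C2 now bears four carbons and C8 carries chlorine on its double bond to C5. We have computed 32 reactions of this reaction's class ourselves and counted them into a card (the numbers of one class's reactions, counted together); as drawn, each of them is a Diels-Alder reaction; they all pair itaconic anhydride with a 1-substituted or 2-substituted open-chain diene, or a monosubstituted or 1,1-disubstituted alkene with a 2-substituted one; for each the path counted is the one that puts the dienophile's carbonyl group on its double bond endo (under the diene, towards its two inner carbons) and places the carbon that bears it 1,3 to the diene's substituted carbon on the new ring. A barrier counts from the separated molecules; all energies are electronic, at ωB97M-V/def2-TZVP//B3LYP-D3(BJ)/def2-SVP in the gas phase. From 14.7 kcal/mol to 19.2 kcal/mol run the middle eight tenths of the card's barriers; the median of all is 17.0 kcal/mol. With each member left out in turn, the median of the others misses its barrier by 1.8 kcal/mol on the mean and comes within two kcal/mol for 59% of them. The estimate for this reaction is 16.7 kcal/mol: the median of the members beside it. This reaction's calculated barrier is 18.1 kcal/mol. Held against the range that eight in ten of the card's barriers fill, this barrier lies inside it. By 1.4 kcal/mol the estimate is too low: a miss smaller than the card's mean error, 1.8 kcal/mol. The card tells the two forming bonds by their length: in each of its reactions the shorter one and the longer one; at the saddle point, the card has the shorter forming bond (C3-C6 here) between 2.03 Å and 2.13 Å in eight of ten reactions and estimates 2.09 Å; calculated: 2.09 Å; the card has the longer forming bond (C1-C2 here) between 2.41 Å and 2.57 Å in eight of ten reactions and estimates 2.48 Å; calculated: 2.48 Å.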